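A: Start from the drawing: `C[C:9](=[S:7])[O:3][c:6]1cccc(-c2ccccc2)c1>>C[C:9]([S:7][c:6]1cccc(-c2ccccc2)c1)=[O:3]`. C6 is a ring carbon, with a phenyl group meta to it on the same ring. C6 carries O3, O3 is joined to C9, and C9 bears a methyl group and a double bond to S7.

B: Which bonds have to change?

A: C6-S7 forms and C6-O3 breaks. As drawn, O3-C9 rises to a double bond and C9-S7 drops to a single bond. As drawn, from left to right, this step is a 1,3 shift of an aryl group from oxygen to sulfur in O-aryl thiono compounds.

B: How long are the two bonds at C6 at the saddle point, and how far has each come?

A: Charges are IAO charges and bond orders are Wiberg bond orders in the IAO basis, at B3LYP-D3(BJ)/def2-SVP. The optimised saddle point has C6-S7 at 2.30 Å and C6-O3 at 1.88 Å at the transition state. The path starts with C6-O3 measuring 1.39 Å at the reactant end of the path and ends with C6-S7 measuring 1.78 Å at the product end of the path. C6-S7 has made 52% of its change in bond order at the transition state, and C6-O3 has made 55% of its change in bond order.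

B: Which of the two has come further?

A: C6-O3 and C6-S7 are about equally far along at the transition state, with a synchronicity of 0.97 at the transition state.

B: Where does the saddle point lie between the two ends, and does the path break into parts?

A: The saddle point is central, and along the path the bonds change in one stage.

B: What about the two bonds to C9?

A: The saddle point holds an O3-C9 bond order of 1.49 at the transition state and a C9-S7 bond order of 1.37.

B: How does charge shift among the atoms around the moving ring carbon?

A: The oxygen runs from a charge of -0.28 e on O3 at the reactant end of the path to a charge of -0.35 e on O3 at the transition state. The sulfur runs from a charge of -0.15 e on S7 at the reactant end of the path to a charge of -0.05 e on S7 at the transition state. The ring carbon itself runs from a charge of 0.20 e on C6 at the reactant end of the path to a charge of 0.16 e on C6 at the transition state.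

B: How high is the climb to this saddle point?

A: Unless something else is named, barriers are counted from the minimum at the reactant end of the path and given in electronic energy, in the gas phase, at ωB97M-V/def2-TZVP//B3LYP-D3(BJ)/def2-SVP. The calculation gives a barrier of 43.8 kcal/mol above the minimum at the reactant end of the path, in electronic energy at ωB97M-V/def2-TZVP//B3LYP-D3(BJ)/def2-SVP in the gas phase.

B: Does a continuum medium change that?

A: At B3LYP-D3(BJ)/def2-SVP, in electronic energy, the SMD (solvation model based on density) continuum model of acetonitrile in place of the gas phase moves the barrier, counted from the reactant at its lowest located minimum, by 0.4 kcal/mol: the two values count as about the same.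

B: And where does the step end?

A: In the calculation, the path closes with a reaction energy that comes to -11.8 kcal/mol between the minima at the two ends of the path, in electronic energy at ωB97M-V/def2-TZVP//B3LYP-D3(BJ)/def2-SVP in the gas phase.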